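Which bonds are made and broken in `COc1ccc([C:5](=[O:3])[SiH3:4])cc1>>COc1ccc([C:5][O:3][SiH3:4])cc1`, and what stands on each side of the arrow? Si4-O3 has to be made and Si4-C5 has to be broken. As drawn, from left to right, this step is a 1,2-shift of silicon from carbon to oxygen in an acylsilane. On the left stands one neutral molecule with a carbonyl group, C5 being its carbon and O3 its oxygen. C5 is bonded to Si4, to O3 by a double bond, and to a carbon of a benzene ring, and that ring carries a methoxy group para to C5. Si4 bears three hydrogens, and C5 is its one neighbour among the heavy atoms. O3 is terminal, bonded to C5 alone. On the right stands again one neutral molecule, an isomer of the reactant with the same atoms joined differently. Si4-O3 is the new bond, and O3 is now a bridge between C5 and Si4. C5-O3 drops to a single bond. With Si4-C5 gone, C5 is drawn with two neighbours, no hydrogen and no formal charge: it is a carbene carbon, and the product is an aryl siloxycarbene. Counting a double bond as two, the bond count at C5 is four on the left and two on the right. In this class one molecule becomes another; both reaction energies are differences between the reactant and the product, each at its lowest located minimum, product side less reactant side; the level is B3LYP-D3(BJ)/def2-SVP in the gas phase, for geometries and harmonic frequencies too; each species counts as an ideal gas at 1 atm, 298.15 K. The electronic reaction energy of this step, 32.1 kcal/mol, becomes 32.2 kcal/mol in free energy: the correction amounts to +0.1 kcal/mol. +0.3 kcal/mol is the entropy term by itself: with the count of molecules unchanged, translation carries over and rotation nearly so; the rest of the correction, -0.2 kcal/mol, is zero-point energy and thermal enthalpy. Taking every class together, over 14,077 computed steps in which one molecule becomes another, none larger than 26 non-hydrogen atoms, the correction has a median of 0.0 kcal/mol, and four in five lie between -1.7 kcal/mol and +2.8 kcal/mol; so a step of no known class is estimated by its electronic reaction energy unchanged, with 2.8 kcal/mol as the margin. Within the class, over 105 counted steps, the correction has its median at -0.8 kcal/mol; -1.5 kcal/mol to -0.1 kcal/mol holds four of five; this step lies over that range. The class's rule gives a further step's reaction energy in free energy as its electronic reaction energy less 0.8 kcal/mol, give or take 0.7 kcal/mol, as far as that range reaches from the median; a margin here is on the correction alone, not on the reaction energy's own accuracy. On this step the coarser rule adds nothing: 32.1 kcal/mol against 32.2 kcal/mol computed, 0.1 kcal/mol apart, inside the coarser rule's margin of 2.8 kcal/mol. With the class known, 32.1 kcal/mol less 0.8 kcal/mol comes to 31.3 kcal/mol, which leaves 0.9 kcal/mol to the computed 32.2 kcal/mol, outside the class's margin of 0.7 kcal/mol; on this step the rule by the count of molecules is the closer of the two.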